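The moving part in each molecule below is a single bond between atoms of separate rings, and the labels in each drawing mark the atoms around that bond. In each the step is the passage of two linked aromatic rings through one plane. The labels run in one numbering across all the drawings, and each drawing serves for both the first form and the last. The origin of the energies and geometries is a neural network potential named OrbMol v2.

Case A, `N[c:3]1[n:1](-[c:8]2[c:2](ccc[cH:6]2)Cl)[c:4]([C:7](c2ccc(cc2)C)=O)cn1`, links an imidazole ring to a benzene ring through N1-C8. The acyl carbon C7 belongs to a ketone whose other side is a benzene ring with a methyl group. Around N1-C8 of case A, C3 bears an amino group, C4 bears an acyl carbon, C6 bears a hydrogen and C2 bears a chlorine. Going through the plane brings C4 of case A past C6 and C3 past C2. At the saddle point the twist of one ring against the other of case A comes to 9°; it is about 60° at the start and about 65° at the end. On the edge where C4 of case A faces C6, the closest contact at the saddle point is C7···H6 at 2.12 Å.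

Case B, `[O:11]=C(OCC)[c:12]1[c:14]([n:10]c(-c2ccncc2)s1)-[c:9]1[c:13](cc(c[cH:15]1)OC)Cl`, links a thiazole ring to a benzene ring through C14-C9. The thiazole also holds a pyridine ring at the carbon between sulfur and N10, together with an ethyl ester whose carbonyl oxygen is O11, and the benzene ring also holds a methoxy group. Next to the axis of case B, C13 bears a chlorine, C15 bears a hydrogen, C12 bears an acyl carbon and N10 is bare. Going through the plane brings C12 of case B past C15 and N10 past C13. The twist of one ring against the other of case B reads 3° at the transition state, against about 65° at the start and about 70° at the end. Where C12 of case B passes C15, the nearest approach is O11···H15 at 1.96 Å.

Case C, `c12[c:20]([CH:22]=O)[c:18](-[c:23]3[c:24](c4C=CC(Oc4c[cH:19]3)(C)C)O)[o:21]c1cc(O)cc2`, links a benzofuran to a benzene ring through C18-C23. The benzofuran holds a formyl group, whose hydrogen is H22, and a hydroxy group on its benzene ring, while the other benzene ring is fused to a pyran ring bearing two methyl groups. Next to the axis of case C, C24 bears a hydroxy group, C19 bears a hydrogen, C20 bears an acyl carbon and O21 is bare. In the flat form of case C C20 lines up with C19, and O21 with C24. The twist of one ring against the other of case C is about 40° at the start, 0° in the transition state and about 40° at the end. Where C20 of case C passes C19, H22···H19 closes to 1.77 Å at the saddle. The potential was built to copy ωB97M-V with def2-TZVPD.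

How do the barriers rank across the three cases? Barriers count from the starting minimum, in gas-phase electronic energy. The calculation assigns a barrier of 27.5 kcal/mol for case A. A single starting conformer stands behind each barrier. It then gives a barrier of 9.4 kcal/mol for case B and a 3.6 kcal/mol barrier for case C. Counted from the start, the final form of case A is 1.8 kcal/mol higher. The end minus the start of case B comes to 0.1 kcal/mol, and the two count as level. The end minus the start of case C comes to 0.1 kcal/mol, and the two count as level. The barriers rise in the order case C, case B, case A. The methyl group of case A, the pyridine ring of case B and the pyran ring of case C all lie away from the moving bond. The molecules differ in more than the groups beside the axis. The comparison across the set carries one further limit. One way over the top was located per molecule, and more may exist.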